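`FC(F)(F)c1ccc([C:9]#[N+:4][N-:3][CH:6]=[CH2:8])cc1`

The one bond to make is C9-C8, in `FC(F)(F)c1ccc([C:9]#[N+:4][N-:3][CH:6]=[CH2:8])cc1>>FC(F)(F)c1ccc([C:9]2=[N:4][N:3]=[CH:6][CH2:8]2)cc1`. No bond has to be broken outright. On the left, C9 carries the aryl ring with its trifluoromethyl group and stands in a triple bond to N4, which bears a formal plus charge. N3, bonded to N4, bears a formal minus charge and holds the vinyl group through C6, with C8 as the methylene end. So the chain runs C9, N4, N3, C6, C8, and its two ends are the atoms that have to join.

On the right, the bonds around that chain are redrawn. C9-N4 drops from a triple to a double bond, N3-C6 rises to a double bond, and C6-C8 drops to a single bond. N4 and N3 carry no formal charge any more. The product holds a five-membered ring. The aryl ring and its trifluoromethyl group are drawn alike on both sides, and every hydrogen stays on its own carbon.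

The step drawn here, read from left to right, is a 1,5-electrocyclisation of an N-vinyl nitrile imine.

As a synthetic chemist, I want to know how much this step costs and where along the way the atoms stand at its top. For the figures I use, energies are given in electronic energy at B3LYP-D3(BJ)/def2-SVP in the gas phase, unless something else is named, and a barrier is counted from the minimum at the reactant end of the path. Also, by bond order is meant the Wiberg bond order in the IAO basis.

The bond to watch on the way up is C9-C8. 24% into the stretch of the path in which the bonds change, the electronic energy at B3LYP-D3(BJ)/def2-SVP in the gas phase stands at 17.5 kcal/mol above the minimum at the reactant end of the path; C9-C8 is 2.49 Å long (bond order 0.24).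

Where does the transition state lie? The transition state lies at 33% of the stretch of the path in which the bonds change.

How high is that top? In the calculation, the climb comes to a barrier of 18.1 kcal/mol in electronic energy above the minimum at the reactant end of the path at B3LYP-D3(BJ)/def2-SVP in the gas phase. Beside it stands a barrier of 13.6 kcal/mol in electronic energy above the minimum at the reactant end of the path at ωB97M-V/def2-TZVP//B3LYP-D3(BJ)/def2-SVP in the gas phase.

How far has the bond change come at that top? Judged by how far the bond change has come at the transition state, 28% (under 40% early, over 60% late), the transition state is early; the per cent of the stretch says where it lies on the way, which is another measure.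

At what point on the path is the new bond C9-C8 midway through its change? C9-C8 is half changed at 49% of the stretch of the path in which the bonds change.

The path runs in one stage.

Back to C9-C8 once more, the bond that closes the ring. 76% into the stretch of the path in which the bonds change, the electronic energy at B3LYP-D3(BJ)/def2-SVP in the gas phase stands at 4.4 kcal/mol below the minimum at the reactant end of the path; C9-C8 is 1.91 Å long (bond order 0.83).

At 76% of that stretch the path is not yet at its end: the energy there lies 33.6 kcal/mol above the minimum at the product end of the path. The calculation gives a reaction energy of -38.0 kcal/mol in electronic energy between the minima at the two ends of the path at B3LYP-D3(BJ)/def2-SVP in the gas phase. On the same geometries the more reliable ωB97M-V/def2-TZVP gives this step a reaction energy of -50.4 kcal/mol.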